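Start with what the drawing hands you, the groups on and next to the reacting atoms: `[N-:6]=[N+:8]=[O:5].CC(=O)OC[CH:2]=[C:1](C)C>>CC(=O)OC[C@@H:2]1[O:5][N:8]=[N:6][C:1]1(C)C`. As drawn, from left to right, this step is a 1,3-dipolar cycloaddition of nitrous oxide to an alkene.

What sits on the alkene? C1 carries two methyl groups and no hydrogen. C2 carries one hydrogen and a methylene group, and that methylene group bears the oxygen of an acetate ester. You can see that the ester group stands one carbon away from C2, and none of its atoms is a reacting atom. It is drawn the same on both sides of the arrow.

And the other molecule? You have three atoms in a chain, with N8 in the middle and a double bond drawn from it to each of N6 and O5. N6 bears a formal negative charge, N8 a formal positive charge, and O5 no charge. This molecule has no substituents, and every one of its atoms is a reacting atom.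

Which bonds change? Two bonds form, each joining an end of the three-atom chain to an end of the alkene: O5-C2 and N6-C1. Note the pairing: the oxygen joins the carbon with the hydrogen, and the nitrogen end joins the carbon with the two methyl groups. C2-C1 drops to a single bond, and O5-N8 drops to a single bond. The drawing shows a double bond between N6 and N8 on both sides of the arrow. At the saddle point the reacting atoms C1, C2, O5, N8 and N6 form a ring of five atoms.

What is new in the product? You find a five-membered ring of two carbons, one oxygen and two nitrogens, free of formal charges, with C2 now bearing O5 beside its hydrogen and the methylene group, and C1 bearing N6 beside its two methyl groups.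

In this class two molecules meet at the saddle point; level, geometries and harmonic frequencies: B3LYP-D3(BJ)/def2-SVP, gas phase; both barriers count from the separated molecules. Added here is the change in zero-point energy, the energy that a molecule's vibrations keep even at absolute zero. The barrier goes from 24.6 kcal/mol in electronic energy to 25.3 kcal/mol with zero-point energy: by +0.7 kcal/mol. 76 reactions counted for the class: a median correction of +0.8 kcal/mol, four in five between +0.5 kcal/mol and +1.1 kcal/mol. A margin of 0.3 kcal/mol around the electronic barrier plus 0.8 kcal/mol took in at least four in five of these reactions: keep it for a further reaction. Here: 24.6 kcal/mol plus 0.8 kcal/mol makes 25.4 kcal/mol, against 25.3 kcal/mol computed: 0.1 kcal/mol apart, inside the margin.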